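The reactant `CN(C)[C:5](=[CH2:7])[O:8][CH2:1]/[CH:2]=[CH:9]/[N+](=O)[O-]` is an open chain: a carbon bearing a dimethylamino group, a terminal methylene and an ether oxygen, whose oxygen continues through a methylene into an alkene that ends in a nitro group. The product `CN(C)[C:5]([CH2:7][C@@H:9]([N+](=O)[O-])[CH:2]=[CH2:1])=[O:8]` is a dimethylamide with a vinyl group on the carbon that carries the nitro group. One bond forms, C7-C9, and one bond breaks, O8-C1.

Atom by atom, the IAO charge, at B3LYP-D3(BJ)/def2-SVP, in e at the reactant end of the path, then at the transition state, then at the product end: C7 -0.42, -0.37, -0.29; C5 0.28, 0.35, 0.41; O8 -0.36, -0.44, -0.50; C1 -0.04, -0.11, -0.26; C2 -0.10, -0.20, -0.15; C9 -0.11, -0.06, -0.03. C2 is the middle carbon of the three-carbon unit between the ether oxygen and the nitro group, with the methylene C1 on one side and C9 on the other; among the labelled atoms C2 has become more negative by 0.10 e on the way to the transition state, more than any other. About half of the shift in charge on the labelled atoms is done by the transition state.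

The Wiberg bond orders (IAO basis, at B3LYP-D3(BJ)/def2-SVP) of the bonds that change, again at the reactant end of the path, the transition state and the product end: C7-C9 0.00, 0.28, 0.98; O8-C1 0.96, 0.51, 0.00; C5-O8 1.00, 1.26, 1.68; C1-C2 1.03, 1.32, 1.97; C7-C5 1.78, 1.39, 0.95; C2-C9 1.85, 1.50, 1.01. O8-C1 joins the ether oxygen to its methylene, and C7-C9 links the terminal methylene of the aminoalkene to the carbon bearing the nitro group; at the transition state O8-C1, which breaks, has gone through 47% of its change in bond order, the most among the bonds that form or break, and C7-C9, which forms, through 29%, the least. The reacting atoms lie in a ring of six atoms at the transition state, in a boat shape. The transition state has a single imaginary frequency of 484i cm-1; of the stretching of the two forming and breaking bonds in that mode O8-C1 makes up the largest share, 71%. The Wiberg orders of an atom's own changing bonds, summed at the reactant end of the path, then at the transition state, then at the product end: C2 (C1-C2 and C2-C9): 2.88, 2.82, 2.98, with a value at the transition state that is neither its lowest nor its highest by as much as 0.10. For this passage through the ring of six atoms, in which the ether oxygen ends as the carbonyl oxygen of the amide, the calculation gives a barrier in electronic energy above the reactant at its lowest located minimum at ωB97M-V/def2-TZVP//B3LYP-D3(BJ)/def2-SVP in the gas phase that comes to 27.2 kcal/mol.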